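`[N-:4]=[N+:6]=[O:1].CC(C)(C)O[C:2]1=[CH:7]CCC1`

Student: Nitrous oxide and a cyclopentene with a tert-butoxy group on it: what happens to the atoms, bond by bond, and how high is the climb?

Tutor: Let us begin with the bonds that have to be made, and there are two of them: O1-C2 and N4-C7. Here is the reaction as drawn, with the reacting atoms numbered: `[N-:4]=[N+:6]=[O:1].CC(C)(C)O[C:2]1=[CH:7]CCC1>>CC(C)(C)O[C@@:2]12CCC[C@@H:7]1[N:4]=[N:6][O:1]2`.

As drawn, from left to right, this step is a 1,3-dipolar cycloaddition of nitrous oxide to an alkene.

Read the left side atom by atom. Nitrous oxide is a chain of three atoms, N4, N6 and O1, with N6 in the middle, and it carries formal charges, minus on N4 and plus on N6. In the other partner, C2 and C7 are the two ends of the ring double bond. C2 carries the tert-butoxy group through its oxygen, and C7 carries one hydrogen. The carbon ring has five atoms.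

Now the right side. O1 is bonded to C2, N4 is bonded to C7, and N6 links N4 to O1, so a second five-membered ring closes, built from O1, C2, C7, N4 and N6. It shares C2-C7 with the carbon ring. C2-C7 drops to a single bond, and O1-N6 drops to a single bond. Between N4 and N6 the drawing shows a double bond on both sides.

Two conventions come next. For the energies, unless something else is named, barriers are counted from the complex of the two partners and given in electronic energy, in the gas phase, at B3LYP-D3(BJ)/def2-SVP. Bond orders are Wiberg bond orders in the IAO basis.

Now follow the reaction from the reactant end. The atoms to watch are O1 and C2 on one side, N4 and C7 on the other. 25% into the stretch of the path in which the bonds change, the electronic energy at B3LYP-D3(BJ)/def2-SVP in the gas phase stands at 22.7 kcal/mol above the complex of the two partners; O1-C2 is 2.39 Å long (bond order 0.14), N4-C7 is 2.11 Å long (0.31).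

How high does the path climb? The calculation gives a barrier of 23.8 kcal/mol above the complex of the two partners, in electronic energy at B3LYP-D3(BJ)/def2-SVP in the gas phase. Beside it stands a barrier of 29.0 kcal/mol above the complex of the two partners, in electronic energy at ωB97M-V/def2-TZVP//B3LYP-D3(BJ)/def2-SVP in the gas phase.

Where on the path does the transition state lie? 35% of the stretch of the path in which the bonds change lies before the transition state.

And how far have the two new bonds come there, on the scale of bond order? At the transition state the two forming bonds stand, on average, at 34% of their change in bond order; under 40% counts as early and over 60% as late, so it is early; the per cent of the stretch measures something else, the place on the way.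

Which of the two, O1-C2 or N4-C7, has come further at that saddle point? At the transition state, O1-C2 is less advanced than N4-C7.

Do these two bonds change together, or one after the other? Along the path N4-C7 changes before O1-C2. Bond by bond, N4-C7 has made half of its change by 38% of the stretch of the path in which the bonds change, and O1-C2 has made half of its change by 66% of that stretch. The path runs in one stage.

Stay with O1-C2 and N4-C7 and read them again. 99% into the stretch of the path in which the bonds change, the electronic energy at B3LYP-D3(BJ)/def2-SVP in the gas phase stands at 3.1 kcal/mol below the complex of the two partners; O1-C2 is 1.58 Å long (bond order 0.78), N4-C7 is 1.48 Å long (0.97). From the point at 99% of that stretch the energy has 3.0 kcal/mol yet to fall to the minimum at the product end of the path. The step has a -6.1 kcal/mol reaction energy between the minima at the two ends of the path, in electronic energy at B3LYP-D3(BJ)/def2-SVP in the gas phase.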